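`O=[C:5]1[CH2:7][C:8](=O)C(O)C[CH2:1]1`

Two ketone groups, at C5 and at C8, flank the methylene C7 in the reaction as drawn: `O=[C:5]1[CH2:7][C:8](=O)C(O)C[CH2:1]1>>O=[C:8]1C(O)C[CH2:1]1.O=[C:5]=[CH2:7]`. The steps of one class all share one pattern of changing bonds between the same elements; in this step a carbon-carbon bond forms, two carbon-carbon bonds break and a carbon-carbon single bond becomes a double bond; the members are steps that start from one molecule, taken from two public data sets and computed anew. Of a structure only the changing bonds, and which of them have an atom in common, decide on membership; 10 non-hydrogen atoms is the largest member's size. The reactant `O=[C:5]1[CH2:1]CC(O)[C:8](=O)[CH2:7]1` is a six-membered carbocycle, a diketone in which C7 is the one ring atom between the two carbonyl carbons. On its other side C8 is bonded to an unlabelled ring carbon that bears a hydroxyl group and one hydrogen. That carbon is joined through an unlabelled methylene to the methylene C1, and C1 is bonded to C5. The C7-C8 bond breaks, the C1-C5 bond breaks, and the C1-C8 bond forms. At the saddle point C1, C5, C7 and C8 make up a ring of four atoms. The fragment of C5 and C7 leaves as the ketene `[CH2:7]=[C:5]=O`, where the C5-C7 bond rises to a double bond and C5 bears its oxygen and C7 alone. The other product, `O=[C:8]1[CH2:1]CC1O`, is a cyclobutanone: the new C1-C8 bond closes a four-membered ring, and the carbonyl carbon C8 now has the methylene C1 as a neighbour in place of C7. The two barriers told here count from the minimum at the reactant end of the path; in this class one molecule passes through the saddle point; all at B3LYP-D3(BJ)/def2-SVP, geometries and harmonic frequencies too, as an ideal gas at 298.15 K and 1 atm. From electronic to Gibbs free energy a barrier adds three changes: zero-point energy, thermal enthalpy, and entropy times minus the temperature. -3.8 kcal/mol: that is the correction of this step, whose barrier is 93.8 kcal/mol in electronic energy and 90.0 kcal/mol in free energy. One molecule keeps its translation and nearly all its rotation: the entropy term alone comes to -0.3 kcal/mol. 406 steps of the class are counted: their median correction is -2.1 kcal/mol, and four of five run from -3.5 kcal/mol to -1.0 kcal/mol; this step's correction lies under that range. An estimate for a further step of the class: its electronic barrier with 2.1 kcal/mol taken off, give or take 1.4 kcal/mol; at least four counted steps in five bear that out. 93.8 kcal/mol less 2.1 kcal/mol leaves 91.7 kcal/mol; computed: 90.0 kcal/mol; the gap, 1.7 kcal/mol, lies outside the margin.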